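In `c1ccc([C:4]#[N+:1][CH2-:8])cc1.C[C@@H](Br)[CH:7]=[O:3]>>C[C@@H](Br)[C@@H:7]1[C:4](c2ccccc2)=[N:1][CH2:8][O:3]1`, a phenyl group sits on C4, and a carbon bearing bromine and a methyl group sits next to C7.

The step drawn here, read from left to right, is a 1,3-dipolar cycloaddition of a nitrile ylide to a carbonyl group.

On the left side stands the nitrile ylide `[CH2-:8][N+:1]#[C:4]c1ccccc1`. Its C4 is triple-bonded to N1, which bears the formal positive charge, and N1 is bonded to the methylene end C8, which bears the formal negative charge. Beside it stands the aldehyde `C[C@@H](Br)[CH:7]=[O:3]`, whose carbonyl carbon C7 carries one hydrogen and is double-bonded to O3. The bromine-bearing carbon next to C7 is a stereocentre. On the right side stands a single molecule, `C[C@@H](Br)[C@H]1OCN=C1c1ccccc1`, with a five-membered ring that holds one oxygen and one nitrogen, and with no formal charges.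

Two bonds form. The new bond C4-C7 joins the phenyl-bearing carbon of the ylide to the carbonyl carbon, and the new bond C8-O3 joins the methylene end to the carbonyl oxygen. No drawn bond breaks outright. C7-O3 drops to a single bond, and the carbon-nitrogen triple bond of the ylide becomes a double bond. C7 is a stereocentre on the product side, drawn with a defined configuration.

The class is one in which two molecules become one; each reaction energy is the difference between the separate, relaxed molecules of the two sides: what the product side has, less what the reactant side has; a single level serves throughout, B3LYP-D3(BJ)/def2-SVP in the gas phase, for geometries and harmonic frequencies too. For this step the calculation gives a reaction energy of -57.4 kcal/mol in electronic energy and of -51.7 kcal/mol with zero-point energy: its correction is +5.7 kcal/mol. Zero-point energy is what vibrations hold even at absolute zero; one molecule made from two has more vibrations than the two had together. Across all classes, over 22,029 computed steps in which two molecules become one (none larger than 28 non-hydrogen atoms), the corrections have their median at +4.5 kcal/mol; +3.4 kcal/mol to +5.6 kcal/mol holds four in five; so a step of no known class is estimated by its electronic reaction energy plus 4.5 kcal/mol, with 1.1 kcal/mol as the margin. That margin comes from the classes counted, most of them cycloadditions, and holds less often outside them. In this one class 51 steps are counted: median correction +6.0 kcal/mol, four fifths of them between +5.6 kcal/mol and +6.6 kcal/mol; this step's own correction lies inside that range. With the class known, add 6.0 kcal/mol to a further step's electronic reaction energy to get the one with zero-point energy, with a margin of 0.6 kcal/mol, that range's farthest reach from its median; it is the correction's spread that the margin measures: how accurate the reaction energy is at this level is another matter. On this step the coarser rule gives -52.9 kcal/mol against -51.7 kcal/mol computed: 1.2 kcal/mol apart, outside the coarser rule's margin of 1.1 kcal/mol. Worked with the class's median, -57.4 kcal/mol plus 6.0 kcal/mol comes to -51.4 kcal/mol, 0.3 kcal/mol from the computed -51.7 kcal/mol, inside the class's margin of 0.6 kcal/mol; on this step the class's rule is the closer of the two.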